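Take a look at the board, and read the groups off the drawing: `C/[N+:4]([O-:2])=[CH:7]/C#N.C1CC[C:9](=[S:8])C1>>C[N:4]1[O:2][C:9]2(CCCC2)[S:8][C@H:7]1C#N`. Start with the left partner. N4 carries a methyl group and the formal positive charge, and it is bonded to O2, which bears the formal negative charge. N4 is also double-bonded to C7. C7 carries one hydrogen and a cyano group, so that cyano group stands directly on a reacting atom.

Now the right partner, `[S:8]=[C:9]1CCCC1`. It is a ring of five carbons with a sulfur double-bonded to one of them. That ring carbon is C9, and the sulfur is S8. C9 has two ring methylene neighbours, and S8 has no other substituent.

What has to happen? Read the right-hand side of the arrow. Two bonds form, C7-S8 and O2-C9. C7-N4 drops to a single bond, and S8-C9 drops to a single bond. The new ring runs through N4, O2, C9, S8 and C7. C9 stands in both rings of the drawn product, and C7 keeps its hydrogen and its cyano group.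

The step drawn here, read from left to right, is a 1,3-dipolar cycloaddition of a nitrone to a thiocarbonyl group.

Two things are open for you now: where the saddle point lies on the way, and how the two new bonds share the work. We will walk the path from the left end to the right and take them as they come.

To talk about heights you need a convention: what follows is electronic energy at B3LYP-D3(BJ)/def2-SVP in the gas phase wherever nothing else is named, with each barrier counted from the complex of the two partners. Bonds get a convention too: by bond order is meant the Wiberg bond order in the IAO basis.

Now watch C7-S8 and O2-C9 in the computed path: 3% into the stretch of the path in which the bonds change, the electronic energy at B3LYP-D3(BJ)/def2-SVP in the gas phase stands at 2.4 kcal/mol above the complex of the two partners; C7-S8 is 2.92 Å long (bond order 0.05), O2-C9 is 2.58 Å long (0.06).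

Where does the transition state lie? The transition state comes at 53% of the stretch of the path in which the bonds change.

How far have the two forming bonds come there? The two forming bonds have made 41% of their change in bond order at the transition state, on average: by that measure (under 40% early, over 60% late) it is central; where it lies on the way, in per cent of the stretch, is another measure.

How high is the climb to it? The calculation gives a barrier in electronic energy above the complex of the two partners at B3LYP-D3(BJ)/def2-SVP in the gas phase that comes to 9.0 kcal/mol. Beside it stands a barrier in electronic energy above the complex of the two partners at ωB97M-V/def2-TZVP//B3LYP-D3(BJ)/def2-SVP in the gas phase that comes to 10.8 kcal/mol.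

Go on along the path, with your eye on C7-S8 and O2-C9: 75% into the stretch of the path in which the bonds change, the electronic energy at B3LYP-D3(BJ)/def2-SVP in the gas phase stands at 4.3 kcal/mol above the complex of the two partners; C7-S8 is 2.23 Å long (bond order 0.61), O2-C9 is 1.75 Å long (0.67).

In the calculation, the point at 75% of that stretch is not the path's end: its energy stands 13.7 kcal/mol above the minimum at the product end of the path. For the whole step the calculation finds a reaction energy of -9.4 kcal/mol in electronic energy between the minima at the two ends of the path at B3LYP-D3(BJ)/def2-SVP in the gas phase.

Do O2-C9 and C7-S8 change one after the other, or together? Along the path O2-C9 and C7-S8 change together.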